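Look at the reacting atoms of this reaction, and at what they carry: `COc1cccc([N:1]=[N+:2]=[N-:5])c1.C[C:7]#[C:8]Br>>COc1cccc(-[n:1]2[n:2][n:5][c:7](C)[c:8]2Br)c1`. What sits on them? On the left stands an aryl azide, a chain of three nitrogens: N1, N2 and N5. N1 carries a benzene ring, while N2 and N5 carry no other group. As drawn, N2 bears a formal plus charge and N5 a formal minus charge. The benzene ring has six carbons and holds one further group, a methoxy group. Where does it stand? One ring carbon lies between the carbon that holds the methoxy group and the carbon that holds N1, which places the two groups meta to each other. And the partner? It is a short alkyne, with C7 and C8 joined by a triple bond. C7 carries a methyl group and C8 carries a bromine atom, and neither carbon bears a hydrogen.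

As drawn, from left to right, this step is a 1,3-dipolar cycloaddition of an azide to an alkyne.

Which atoms meet? N1 bonds to C8, and N5 bonds to C7. So two bonds form, N1-C8 and N5-C7, both in the same step, and no bond is drawn as breaking. What becomes of the bonds already there? In the reactants, N1-N2 and N2-N5 are drawn double and C8-C7 is drawn triple. In the product, all three are bonds of a new aromatic ring. The product holds a five-membered triazole ring, joined to the benzene ring through N1, and it carries no formal charges.

Now follow the groups through the step. N1 still holds the benzene ring, and its new neighbour C8 still holds the bromine atom, so the aryl group and the bromine stand on adjacent ring atoms of the product. C7 keeps its methyl group and is bonded to N5, which bears no group. N2 stays between N1 and N5, also without a group. The methoxy group stays on the benzene ring, in the same meta position. At the saddle point, the reacting atoms N1, N2, N5, C7 and C8 form a ring of five atoms.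

A bond's progress is the share made of its change in Wiberg bond order from end to end of the path; the energies, electronic, in the gas phase, at B3LYP-D3(BJ)/def2-SVP, count from the complex of the two partners. This step's barrier is 21.7 kcal/mol and its reaction energy -64.4 kcal/mol. The saddle point has N1-C8 at 2.25 Å (bond order 0.24) and N5-C7 at 2.16 Å (bond order 0.29). There the two forming bonds have come 21% of their way on the mean; in its class, 204 steps computed alike, the median is 22% and eight of ten lie between 21% and 24%: this step lies at the lower edge of that span, within a point of its end. Cut in two at their median reaction energy, -66.6 kcal/mol, these steps stand so: the more downhill half has its saddle points at a median of 21%, the other half at 22%: within a point of each other: in this class the two halves do not part; this step is of the less downhill half. Over 167 classes computed alike the classes' saddle points lie at a median of 26% in the most downhill third of the classes, by their median reaction energies (-107.9 kcal/mol to -35.0 kcal/mol), of 39% in the middle third and of 51% in the third at the uphill end (-7.8 kcal/mol to +38.4 kcal/mol); this step's class, at -66.6 kcal/mol, stands in the first third; for related steps textbooks know this direction, the more downhill the earlier the saddle point, as the Hammond postulate. In this step's class the bonds have come within 2 points of the class's median in eight of ten or more of the steps: so much to allow for on a next step of the class.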